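The bonds to be broken and made are read from the labelled reaction `CC(=O)[C@H:5]1[CH:8]=[CH:3][CH2:1][S@:6](=O)[O:7]1>>CC(=O)/[CH:5]=[CH:8]\[CH:3]=[CH2:1].O=[S:6]=[O:7]`. As drawn, from left to right, this step is a retro-hetero-Diels-Alder loss of sulfur dioxide from a sultine to a diene. C1-S6 and C5-O7 break, opening the ring at two places. The sultine is a ring of six atoms: C5, which carries a hydrogen and an acetyl group; C8 and C3, joined by the ring's double bond; the methylene carbon C1; S6, which carries a further oxygen outside the ring; and O7, which closes the ring to C5. No two atoms that stand apart in the sultine become joined. The new bonds of the product side are second bonds between atoms already linked: C1-C3 rises to a double bond, C8-C5 rises to a double bond, and O7-S6 rises to a double bond. C3-C8 drops to a single bond. Two molecules stand on the product side. The diene `[CH2:1]=[CH:3]/[CH:8]=[CH:5]\C(C)=O` is an open chain with C1 as its methylene end and the acetyl group on C5, and the acetyl group and C3 are drawn cis across C8-C5. Sulfur dioxide `O=[S:6]=[O:7]` holds S6, O7 and the further oxygen. C5 and S6 are drawn as stereocentres in the sultine, and neither product has one. Electronic energies in the gas phase are used throughout; reaction energies are differences between the separate, relaxed molecules of the two sides; the two levels differ in how the energy is computed, not in the structures: the geometries are those of B3LYP-D3(BJ)/def2-SVP. The reaction energy of this step is 5.1 kcal/mol at B3LYP/def2-SVP, 12.0 kcal/mol at B3LYP-D3(BJ)/def2-SVP; the shift is +6.9 kcal/mol. For this class (326 counted steps), shifts run from +6.0 kcal/mol to +8.9 kcal/mol in eight cases of ten, with a median of +7.7 kcal/mol; this step, one of those counted, lies inside that span. As to a further step of the class, the reaction energy at B3LYP-D3(BJ)/def2-SVP is estimated as the one at B3LYP/def2-SVP plus 7.7 kcal/mol, allowing 1.7 kcal/mol (how far that span reaches from its median); the margin tells how well the one level can stand in for the other in this class, not how accurate either is. This step by the rule: 5.1 kcal/mol plus 7.7 kcal/mol comes to 12.8 kcal/mol, where B3LYP-D3(BJ)/def2-SVP gives 12.0 kcal/mol, a gap of 0.8 kcal/mol, inside the margin.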